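The bonds to make and break stand in `C[C@@:7]1([CH:5]=O)[CH:8]=[CH:1][CH:9]=[C:6]1c1ccncc1>>C[C:7]1=[CH:8][CH:1]=[CH:9][C@:6]1(c1ccncc1)[CH:5]=O`: C5-C6 has to form and C5-C7 has to break.

As drawn, from left to right, this step is a [1,5]-sigmatropic shift of an acyl group around a cyclopentadiene ring.

What is the starting molecule? It is a cyclopentadiene, a ring of five carbons: C7, C8, C1, C9 and C6 in that order, closing back on C7. C7 is the one saturated ring atom. It bears a methyl group and a formyl group, whose carbon is C5, and its ring neighbours are C8 and C6, so it has four carbon neighbours and no hydrogen. The ring double bonds lie between C8 and C1 and between C9 and C6, and a single bond joins C1 to C9. C8, C1 and C9 each carry one hydrogen. C6 carries a pyridyl group, linked through the ring carbon opposite the pyridine nitrogen.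

How do the two ends of the shift relate to each other? C7, the atom that holds C5 in the reactant, and C6, the atom that receives it, are directly bonded ring neighbours. The formyl group keeps its carbon-oxygen double bond and its hydrogen. No bond of the pyridine ring changes.

What becomes of the ring bonds? In the same step, C7-C8 rises to a double bond and C9-C1 rises to a double bond. C6-C9 drops to a single bond and C1-C8 drops to a single bond.

What is new in the product? It is again a cyclopentadiene, with its saturated ring atom at a new place: C6 now bears both the pyridyl group and the formyl group, and C7 bears the methyl group and a ring double bond.

In this class one molecule passes through the saddle point; level, geometries and harmonic frequencies: B3LYP-D3(BJ)/def2-SVP; an ideal gas, 298.15 K, 1 atm; barriers count from the reactant at its lowest located minimum. The Gibbs free energy of activation is the electronic barrier plus the changes in zero-point energy and thermal enthalpy, plus the entropy term, which is minus the temperature times the change in entropy. This reaction's barrier: 16.8 kcal/mol in electronic energy, 16.7 kcal/mol in free energy; the correction is -0.1 kcal/mol. Four in five of 145 counted reactions of the class show a correction from -1.4 kcal/mol to +0.1 kcal/mol, median -0.6 kcal/mol; here it lies inside that range. For a further reaction of the class: its electronic barrier less 0.6 kcal/mol, margin 0.8 kcal/mol: enough in at least four of five counted reactions. What the median correction gives here, 16.2 kcal/mol, misses the computed 16.7 kcal/mol by 0.5 kcal/mol: inside the margin.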